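Look first at what sits on the reacting atoms in `O=C1CC[N+:9](=[CH2:5])[N-:2]1.COC[C:7]#[CH:6]>>COC[C:7]1=[CH:6][CH2:5][N:9]2CCC(=O)[N:2]21`. On the left, C5 is a methylene end, doubly bonded to the ring nitrogen N9, which carries the positive charge. Beside N9 stands N2, which carries the negative charge and is bonded to the carbonyl carbon of that five-membered ring. In the alkyne, C6 is the terminal carbon with its hydrogen, and C7 bears the methoxymethyl group.

What has to change? C5-C6 forms and N2-C7 forms, and the product gains a second five-membered ring. C5-N9 drops to a single bond. C6-C7 is drawn triple on the left and double on the right. The step drawn here, read from left to right, is a 1,3-dipolar cycloaddition of an azomethine imine to an alkyne.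

The saddle point and the minima on both sides were optimised at B3LYP-D3(BJ)/def2-SVP, and every other level you meet today is a single point on those geometries. So how high is the barrier at each level? And how far does each number stand from the one at the geometry's own level?

What follows is electronic energy at B3LYP-D3(BJ)/def2-SVP in the gas phase, with each barrier counted from the separated molecules, wherever nothing else is named. On that convention, the step has a barrier of 2.7 kcal/mol above the separated molecules, in electronic energy at B3LYP-D3(BJ)/def2-SVP in the gas phase.

Now change the basis set. The same structures give a barrier of 1.7 kcal/mol above the separated molecules, in electronic energy at B3LYP-D3(BJ)/6-31G(d)//B3LYP-D3(BJ)/def2-SVP in the gas phase and a barrier of 9.9 kcal/mol above the complex of the two partners, in electronic energy at B3LYP-D3(BJ)/6-31G(d)//B3LYP-D3(BJ)/def2-SVP in the gas phase. The depth of the complex is no sharp number here: in a double-zeta basis close partners borrow each other's basis functions, and that lowers both the complex and the transition state by a few kcal/mol against the separated molecules.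

Change the basis set once again. The calculation now gives a barrier of 7.1 kcal/mol above the separated molecules, in electronic energy at B3LYP-D3(BJ)/def2-TZVP//B3LYP-D3(BJ)/def2-SVP in the gas phase.

Next, a new functional enters, and you find a barrier of 4.2 kcal/mol above the separated molecules, in electronic energy at M06-2X/6-31G(d)//B3LYP-D3(BJ)/def2-SVP in the gas phase. Its sister level, with another basis set, brings a barrier of 6.5 kcal/mol above the separated molecules, in electronic energy at M06-2X/6-311+G(d,p)//B3LYP-D3(BJ)/def2-SVP in the gas phase. One level remains, and it comes with a barrier of 7.4 kcal/mol above the separated molecules, in electronic energy at ωB97X-D/6-311+G(d,p)//B3LYP-D3(BJ)/def2-SVP in the gas phase.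

What about the far end of the step? Start at the geometry's own level, with a reaction energy that comes to -63.4 kcal/mol between the separate, relaxed molecules of the two sides, in electronic energy at B3LYP-D3(BJ)/def2-SVP in the gas phase. Then you have a reaction energy that comes to -62.5 kcal/mol between the separate, relaxed molecules of the two sides, in electronic energy at B3LYP-D3(BJ)/6-31G(d)//B3LYP-D3(BJ)/def2-SVP in the gas phase. The next level brings a reaction energy that comes to -53.1 kcal/mol between the separate, relaxed molecules of the two sides, in electronic energy at B3LYP-D3(BJ)/def2-TZVP//B3LYP-D3(BJ)/def2-SVP in the gas phase. After it stands a reaction energy that comes to -65.0 kcal/mol between the separate, relaxed molecules of the two sides, in electronic energy at M06-2X/6-31G(d)//B3LYP-D3(BJ)/def2-SVP in the gas phase. Its sister level has a reaction energy that comes to -58.9 kcal/mol between the separate, relaxed molecules of the two sides, in electronic energy at M06-2X/6-311+G(d,p)//B3LYP-D3(BJ)/def2-SVP in the gas phase. The list closes with a reaction energy that comes to -61.6 kcal/mol between the separate, relaxed molecules of the two sides, in electronic energy at ωB97X-D/6-311+G(d,p)//B3LYP-D3(BJ)/def2-SVP in the gas phase.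

Now the shifts, level by level, in the same order. To begin, going from B3LYP-D3(BJ)/def2-SVP to B3LYP-D3(BJ)/6-31G(d)//B3LYP-D3(BJ)/def2-SVP, in electronic energy in the gas phase, moves the barrier, counted from the separated molecules, by 1.0 kcal/mol: the two values count as about the same. Next, going from B3LYP-D3(BJ)/def2-SVP to B3LYP-D3(BJ)/def2-TZVP//B3LYP-D3(BJ)/def2-SVP, in electronic energy in the gas phase, raises the barrier, counted from the separated molecules, by 4.4 kcal/mol. Then, going from B3LYP-D3(BJ)/def2-SVP to M06-2X/6-31G(d)//B3LYP-D3(BJ)/def2-SVP, in electronic energy in the gas phase, raises the barrier, counted from the separated molecules, by 1.5 kcal/mol. The sister level comes after that: going from B3LYP-D3(BJ)/def2-SVP to M06-2X/6-311+G(d,p)//B3LYP-D3(BJ)/def2-SVP, in electronic energy in the gas phase, raises the barrier, counted from the separated molecules, by 3.8 kcal/mol. To close the list, going from B3LYP-D3(BJ)/def2-SVP to ωB97X-D/6-311+G(d,p)//B3LYP-D3(BJ)/def2-SVP, in electronic energy in the gas phase, raises the barrier, counted from the separated molecules, by 4.7 kcal/mol.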